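`CO[C:3](=O)[C@@:4]1(C)[CH:9]=[CH:2][CH:1]=[C:5]1OC(C)C`

One group separates these two reactions: the group on C5 is isopropoxy in one member and bromo in the other. The isopropoxy member is drawn as `CO[C:3](=O)[C@@:4]1(C)[CH:9]=[CH:2][CH:1]=[C:5]1OC(C)C>>CO[C:3](=O)[C@@H:9]1[C:4](C)=[C:5](OC(C)C)[CH:1]=[CH:2]1`, the bromo member as `CO[C:3](=O)[C@:4]1(C)[CH:9]=[CH:2][CH:1]=[C:5]1Br>>CO[C:3](=O)[C@H:9]1[C:4](C)=[C:5](Br)[CH:1]=[CH:2]1`. The ring as drawn has five members in both molecules. Reading the labels, the ester carbon C3 leaves C4 and attaches to C9: C3-C4 breaks and C3-C9 forms. The double bonds shift around the ring as well: C4-C5 and C2-C1 rise to double bonds, C9-C2 and C1-C5 drop to single bonds. No bond at C5 forms or breaks. The varied group stands on the atom next to C4, the carbon that C3 departs from. What has to be known? Does a change at that position reach the barrier at all, and does it touch the departing bond, the arriving bond, both or neither?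

Energies need a convention: the level is ωB97M-V/def2-TZVP//B3LYP-D3(BJ)/def2-SVP in the gas phase and the energies are given in electronic energy, unless something else is named; a barrier is counted from the reactant at its lowest located minimum. From the isopropoxy member to the bromo member the barrier in electronic energy above the reactant at its lowest located minimum at ωB97M-V/def2-TZVP//B3LYP-D3(BJ)/def2-SVP in the gas phase goes down by 1.2 kcal/mol, from 32.4 kcal/mol to 31.2 kcal/mol. Does that difference persist at the level of the geometries? The barrier in electronic energy above the reactant at its lowest located minimum at B3LYP-D3(BJ)/def2-SVP in the gas phase for the isopropoxy member, 29.6 kcal/mol, and that for the bromo member, 29.2 kcal/mol, are about the same.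

A barrier by itself names no structure. What do the two saddle points look like? The bond orders are of Wiberg's kind, in the IAO basis and the charges are IAO charges, at B3LYP-D3(BJ)/def2-SVP. The group stands next to C4. The bond to ask about now is C3-C4. C3-C4 at the transition state of the isopropoxy member, 1.82 Å, is shorter than that bond at the transition state of the bromo member, 1.88 Å. What of C3-C9, the bond that forms? C3-C9 at the transition state of the bromo member, 1.88 Å, is longer than that bond at the transition state of the isopropoxy member, 1.80 Å. Within each member, how do the two bonds stand against each other? C3-C9 at the transition state of the isopropoxy member, 1.80 Å, and C3-C4, 1.82 Å, are about the same, and C3-C9 and C3-C4 are about equally far along at the transition state of the isopropoxy member. For the bromo member, C3-C9 at the transition state of the bromo member, 1.88 Å, and C3-C4, 1.88 Å, are about the same. Where on the path do these saddle points lie? The transition state is central in both members.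

What charge sits on C4, the atom next to the varied group? The calculation has C4 with a charge of -0.02 e at the transition state of the isopropoxy member and C4 with a charge of 0.00 e at the transition state of the bromo member. And C3 and C9? The two members are about the same in the charge on C3 and the charge on C9, all at the transition state. Where does each step end? The reaction energy in electronic energy between the separate, relaxed molecules of the two sides at ωB97M-V/def2-TZVP//B3LYP-D3(BJ)/def2-SVP in the gas phase for the isopropoxy member, -0.2 kcal/mol, is higher than that for the bromo member, -2.6 kcal/mol.

Which distance goes with the barrier in this pair? In this pair the lower barrier in electronic energy above the reactant at its lowest located minimum at ωB97M-V/def2-TZVP//B3LYP-D3(BJ)/def2-SVP in the gas phase goes with the longer C3-C4 distance at the transition state.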